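Two bonds have to be made in `CC[C:3](C)=[N+:5]=[N-:6].CO[CH:8]=[CH2:9]>>CC[C@@:3]1(C)[N:5]=[N:6][C@@H:8](OC)[CH2:9]1`: C3-C9 and N6-C8. None has to be broken outright, as drawn: C3-N5 drops to a single bond and C9-C8 drops to a single bond.

What do the two partners bring? One is the diazo compound `CC[C:3](C)=[N+:5]=[N-:6]`. Its C3 carries a methyl and an ethyl group and is doubly bonded to N5; N5 bears the formal positive charge, and N6, at the end of the chain, bears the formal negative charge. The other is methyl vinyl ether, `[CH2:9]=[CH:8]OC`. Its C8 carries the methoxy group and one hydrogen, and C9 is the methylene end of the double bond.

Which end meets which? C3 bonds to C9, the methylene end, and N6 bonds to C8, the carbon with the methoxy group. The chain of three atoms from the diazo compound and the two atoms of the vinyl group are joined at both ends, so a ring closes. The product `CC[C@:3]1(C)[CH2:9][C@H:8](OC)[N:6]=[N:5]1` has a ring of five atoms: C3, N5, N6, C8 and C9.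

What has become of the formal charges? The product bears none. N5 and N6 stand joined by a double bond, as they do in the diazo compound, with N5 singly bonded to C3 and N6 singly bonded to C8. C3 now carries methyl, ethyl, N5 and C9, and C8 carries methoxy, hydrogen, N6 and C9, so both are stereocentres as drawn.

How many steps does this take? Both new bonds belong to the same step, and a single saddle point joins the complex of the partners to the ring.

How high is that saddle point?

Energies are electronic, at B3LYP-D3(BJ)/def2-SVP; the barrier is counted from the complex of the two partners; each number in a solvent rests on single points at the gas-phase geometries and is set against the gas phase; 0.5 kcal/mol or less counts as about the same.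

The calculation finds a barrier of 15.1 kcal/mol in the gas phase.

For acetonitrile, the conductor-like model lowers the barrier by 0.1 kcal/mol; SMD leaves it unchanged to the tenth of a kcal/mol: both count as about the same as in the gas phase.

For toluene, the conductor-like model lowers the barrier by 0.1 kcal/mol; SMD raises it by 0.1 kcal/mol: both count as about the same as in the gas phase.

In the conductor-like model the barrier comes out about the same in acetonitrile and in toluene: 0.0 kcal/mol apart.

The charges are IAO charges.

The labelled atoms are C3, N5 and N6 of the diazo compound and C8 and C9 of the vinyl group; at them C3-C9 and N6-C8 form, C3-N5 drops to a single bond and C9-C8 drops to a single bond.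

The labelled atoms bear 0.20 e less charge, whatever its sign, at the transition state than at the reactant end of the path.

Of every 100 steps computed alike whose labelled atoms bear over 0.10 e less charge, signs aside, at the transition state, acetonitrile in the conductor-like model lowers the barrier in 31, leaves it about the same in 36 and raises it in 33: this step is one of the 36 with about the same barrier; in SMD acetonitrile leaves this step's barrier about the same.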